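Student: Which bonds change in `C=[CH:1][O:4][C:3](=C)[NH2:8]>>C=[C:3]=[O:4].C=[CH:1][NH2:8]`, and what margin do I keep on the barrier of a further step of this sort?

Tutor: Begin with what sits at the reacting atoms of the one reactant, `C=[CH:1][O:4][C:3](=C)[NH2:8]`, a molecule of six non-hydrogen atoms: C3 carries the amino nitrogen N8 and a double bond to a methylene end, C1 carries one hydrogen and a double bond to a methylene end of its own, and O4 bridges C1 and C3. The class of this step gathers steps that start from one molecule, drawn from two public data sets and recomputed at one level, in each of which, as here, a carbon-nitrogen bond forms, a carbon-nitrogen bond breaks, a carbon-oxygen bond breaks and a carbon-oxygen single bond becomes a double bond. Membership goes by the changing bonds and by which of them share an atom, not by what else the molecule bears; the largest member has 10 non-hydrogen atoms.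

In this molecule the new bond is N8-C1. The bond C1-O4 breaks, which parts the two carbon halves of the molecule. The bond C3-N8 breaks as well, which takes the amino group off C3 and hands it to C1. The bond C3-O4 rises to a double bond. At the saddle point, C1, O4, C3 and N8 form a ring of four atoms. One molecule gives two: ketene, `C=[C:3]=[O:4]`, in which C3 now bears two double bonds, one to O4 and one to its methylene carbon, and vinylamine, `C=[CH:1][NH2:8]`, in which C1 bears N8 where O4 stood.

In this class one molecule passes through the saddle point; its barriers here are measured from the minimum at the reactant end of the path, at B3LYP-D3(BJ)/def2-SVP, gas phase, on that level's own geometries and harmonic frequencies. The zero-point energy is the vibrational energy left at absolute zero; the saddle point's share less the starting point's is added to the electronic barrier. This step's barrier goes from 57.3 kcal/mol in electronic energy to 56.0 kcal/mol with zero-point energy: by -1.3 kcal/mol. -1.9 kcal/mol is the median correction over 123 of the class's steps, and -2.9 kcal/mol to -1.2 kcal/mol holds four in five of them; the step told here lies inside that range. Taking 1.9 kcal/mol off the electronic barrier of each of these steps gave the one with zero-point energy to within 1.0 kcal/mol in at least four cases in five: the margin to keep. What the median correction gives here, 55.4 kcal/mol, misses the computed 56.0 kcal/mol by 0.6 kcal/mol: inside the margin.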